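Student: What is the barrier of this hydrogen shift, and which number do I quote?

Tutor: Start with the drawing. In `C=C/[CH:4]=[C:3](\[CH:1]=[CH:7]/[CH3:2])[Si](C)(C)C` the trimethylsilyl group sits on C3, and C4, the neighbour of C3, carries a vinyl group. On the other side of C3 the chain runs through C1 and C7 to C2, the methyl carbon at its end. That methyl carbon holds H2, the hydrogen that moves. H2-C2 breaks and H2-C4 forms. In the same step C2-C7 and C1-C3 each rise to a double bond, while C7-C1 and C3-C4 each drop to a single bond. The result is `C=C/C=C(\CC=C)[Si](C)(C)C`, where the vinyl group stands on a carbon that now holds two hydrogens.

What could one say from this alone? The forecaster reasoned that the carbon-hydrogen bond would have to stretch a long way in a cyclic arrangement. The forecaster judged that the silyl group on C3 would exert a small effect on the barrier. It thought that the vinyl group on C4 would delocalise the termini. For the energy of the step, the forecaster reasoned that three conjugated double bonds would be reduced to two plus one. It argued that a disubstituted internal alkene would be traded for a monosubstituted terminal one. Both changes should cost stability, and the product should lie above the reactant.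

Now we need a convention for the numbers: barriers are counted from the reactant at its lowest located minimum; unless something else is named they are given in electronic energy, in the gas phase, at ωB97M-V/def2-TZVP//B3LYP-D3(BJ)/def2-SVP. For this saddle point the calculation gives a barrier in electronic energy above the reactant at its lowest located minimum at ωB97M-V/def2-TZVP//B3LYP-D3(BJ)/def2-SVP in the gas phase that comes to 42.0 kcal/mol. For the climb itself, the blind forecast of 34.0 kcal/mol for the barrier in electronic energy above the reactant at its lowest located minimum at ωB97M-V/def2-TZVP//B3LYP-D3(BJ)/def2-SVP in the gas phase came out 8.0 kcal/mol too low. Between the two sides of the step the calculation places a reaction energy in electronic energy between the separate, relaxed molecules of the two sides at ωB97M-V/def2-TZVP//B3LYP-D3(BJ)/def2-SVP in the gas phase that comes to 4.9 kcal/mol. The blind forecast of 4.0 kcal/mol for the reaction energy in electronic energy between the separate, relaxed molecules of the two sides at ωB97M-V/def2-TZVP//B3LYP-D3(BJ)/def2-SVP in the gas phase came out 0.9 kcal/mol too low, which counts as a hit.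

Your question about which number to quote comes down to the level of theory, so let us vary that alone. Across the levels, with the saddle point and the minima on both sides kept as optimised at B3LYP-D3(BJ)/def2-SVP, the barrier in electronic energy above the reactant at its lowest located minimum in the gas phase comes to 38.2 kcal/mol at B3LYP-D3(BJ)/def2-SVP, 41.6 kcal/mol at M06-2X/6-311+G(d,p), 37.4 kcal/mol at PBE0-D3(BJ)/def2-TZVP, 41.5 kcal/mol at ωB97X-D/6-311+G(d,p) and 42.0 kcal/mol at ωB97M-V/def2-TZVP. Taking the shifts one at a time, going from B3LYP-D3(BJ)/def2-SVP to M06-2X/6-311+G(d,p)//B3LYP-D3(BJ)/def2-SVP, in electronic energy in the gas phase, raises the barrier, counted from the reactant at its lowest located minimum, by 3.4 kcal/mol. Next, going from B3LYP-D3(BJ)/def2-SVP to ωB97X-D/6-311+G(d,p)//B3LYP-D3(BJ)/def2-SVP, in electronic energy in the gas phase, raises the barrier, counted from the reactant at its lowest located minimum, by 3.3 kcal/mol. Finally, going from B3LYP-D3(BJ)/def2-SVP to PBE0-D3(BJ)/def2-TZVP//B3LYP-D3(BJ)/def2-SVP, in electronic energy in the gas phase, moves the barrier, counted from the reactant at its lowest located minimum, by 0.8 kcal/mol, which counts as about the same.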